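What sits on the reacting atoms of `Br[C:2]#[N+:1][O-:8].CO[C:7]1=[CH:9]C(=O)CCC1>>CO[C@@:7]12CCCC(=O)[C@@H:9]1[C:2](Br)=[N:1][O:8]2`? One partner, `[O-:8][N+:1]#[C:2]Br`, is a chain of four heavy atoms: bromine, C2, N1 and O8. C2 carries the bromine and is otherwise bonded to N1 alone. N1 bears a formal positive charge and O8 a formal negative charge. The other partner, `CO[C:7]1=[CH:9]C(=O)CCC1`, is a cyclohexenone with a methoxy group on its carbon-carbon double bond, which runs between C7 and C9. C7 holds the methoxy group through its oxygen and is also joined to a ring methylene. C9 holds one hydrogen and is joined to the carbonyl carbon of the ketone. One alkene carbon therefore bears an ether oxygen, and the other stands next to a carbonyl group.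

The step drawn here, read from left to right, is a 1,3-dipolar cycloaddition of a nitrile oxide to an alkene.

Which bonds does this step change? Set `CO[C@@:7]12CCCC(=O)[C@@H:9]1[C:2](Br)=[N:1][O:8]2` beside its two partners. C2-C9 forms, joining the carbon that bears the bromine to the alkene carbon beside the carbonyl group. O8-C7 forms, joining the oxygen end of the partner to the alkene carbon that bears the methoxy group. Two bonds form and none breaks. C2-N1, drawn triple in the reactant, drops to a double bond. C9-C7 drops to a single bond. O8-N1 is drawn single on both sides, and the formal charges on N1 and O8 are gone from the product.

What does each reacting atom carry in the product? C2 keeps its bromine and is now bonded to C9 and N1. C7 has four bonds to heavy atoms: the methoxy oxygen, O8, C9 and the ring methylene. C9 keeps its hydrogen and is bonded to the carbonyl carbon, C7 and C2. Both C7 and C9 are drawn as stereocentres. The ketone and the methoxy group stay in place, and a new ring closes onto the carbocycle.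

What do the reacting atoms make at the transition state? There C2, N1, O8, C7 and C9 form a ring of five atoms. How high is the barrier, and how far have the two forming bonds come at that point?

Energies are electronic, at B3LYP-D3(BJ)/def2-SVP in the gas phase, counted from the complex of the two partners; how far a bond has come means the share made of its change in Wiberg bond order between the path's two ends. The barrier comes to 10.3 kcal/mol, the reaction energy to -37.6 kcal/mol. The saddle point in numbers: C2-C9 2.24 Å (bond order 0.26) and O8-C7 2.49 Å (bond order 0.14). The 1,461 steps of its class, computed alike, have a median of 26% for how far the two forming bonds have come at the saddle point, and eight of ten lie between 21% and 31%; here it is 21% on the mean: this step lies at the lower edge of that span, within a point of its end. Of these steps the half with a reaction energy of -34.6 kcal/mol or under has its saddle points at a median of 24%, the other half at 29%: in this class the bonds have come less far at the saddle points of the more downhill steps; this step is of the more downhill half. Three classes computed alike, in the order of their median reaction energies, each with that median and with the median of how far the bonds have come at its saddle points: this step's own class, 1,461 steps: -34.6 kcal/mol, 26%; 66 steps of the kind a transfer of two hydrogens from formic acid to a carbonyl group, drawn as one step: -17.7 kcal/mol, 42%; 152 steps of the kind a [1,5]-sigmatropic shift of a silyl group around a cyclopentadiene ring: +1.4 kcal/mol, 51%. In this step's class the bonds have come within 5 points of the class's median in eight of ten or more of the steps: so much to allow for on a next step of the class; less far the more downhill that next step is. For steps of this kind the more reliable ωB97M-V/def2-TZVP puts the reaction energy about 10 kcal/mol lower than B3LYP-D3(BJ)/def2-SVP does, which would make it about -48 kcal/mol for this step. At ωB97M-V/def2-TZVP the median reaction energy for this step's class would be about -45 kcal/mol in place of -34.6 kcal/mol.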